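`C[C:9](C)(c1cccc(C#N)c1)[C:8](=[O:7])[N-:1][Cl:3]`

Must chlorine have left N1 before C9 can bind there? The step in question is `C[C:9](C)(c1cccc(C#N)c1)[C:8](=[O:7])[N-:1][Cl:3]>>C[C:9](C)(c1cccc(C#N)c1)[N:1]=[C:8]=[O:7].[Cl-:3]`. As drawn, from left to right, this step is a Hofmann rearrangement of an N-haloamide anion to an isocyanate and a halide ion.

Start with what the drawing settles. C9 carries two methyl groups, an aromatic ring with a cyano group, and C8. C8 is the carbonyl carbon, double-bonded to O7 and joined to N1. N1 bears the negative charge and the chlorine atom Cl3. On the right, C9 is bonded to N1, and the chloride ion stands apart. Three drawn changes have to happen: C9-N1 forms, C9-C8 breaks and N1-Cl3 breaks. C8-N1 rises to a double bond.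

The drawing leaves the timing open. Is there a stop on the way, with one of these bonds changed and the others waiting? In the calculation, the path runs in one stage. That removes any intermediate, yet it leaves the opening question standing, since a single passage can still have its own internal sequence.

What are the reference distances? The reactant end has a C9-C8 distance of 1.57 Å at the reactant end of the path and an N1-Cl3 distance of 1.81 Å. The bond being made ends up with a C9-N1 distance of 1.45 Å at the product end of the path. And at the saddle point? The optimised structure has lengths of 2.25 Å for C9-N1 and 1.84 Å for C9-C8 and 2.37 Å for N1-Cl3 at the transition state.

Distances are one measure, and a sceptic wants a second. Bond orders are Wiberg bond orders in the IAO basis and charges are IAO charges, at B3LYP-D3(BJ)/ma-def2-SVP (with p functions on hydrogen). How far has each bond come? N1-Cl3 stands at 61% of its change in bond order at the transition state. C9-C8 stands at 44% of its change in bond order, and C9-N1 stands at 20% of its change in bond order. The sequence against the new bond is what the opening asked for: along the path N1-Cl3 changes before C9-N1, and along the path C9-C8 changes before C9-N1.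

Has the negative charge actually moved onto the departing atom? Cl3 holds -0.14 e on Cl3 at the reactant end of the path, against -0.67 e on Cl3 at the transition state. N1 holds -0.54 e on N1 at the reactant end of the path, against -0.35 e on N1 at the transition state.

Where does this structure lie between the two ends? The transition state is central, and the three forming and breaking bonds have made 42% of their change in bond order on average at the transition state.

That leaves the energy, and its terms need stating. Energies are given in electronic energy at ωB97M-V/def2-TZVP//B3LYP-D3(BJ)/ma-def2-SVP (with p functions on hydrogen) in a conductor-like polarizable continuum model of water and a barrier is counted from the minimum at the reactant end of the path, unless something else is named; the geometries were optimised in that medium too. How high is the climb? The calculation gives a barrier of 23.1 kcal/mol at ωB97M-V/def2-TZVP//B3LYP-D3(BJ)/ma-def2-SVP (with p functions on hydrogen) in a conductor-like polarizable continuum model of water, in electronic energy, above the minimum at the reactant end of the path. And where does the step end? It closes with a -41.2 kcal/mol reaction energy at ωB97M-V/def2-TZVP//B3LYP-D3(BJ)/ma-def2-SVP (with p functions on hydrogen) in a conductor-like polarizable continuum model of water, in electronic energy, between the minima at the two ends of the path.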